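Let us begin with what the forecaster had on the board: the two structures, the bonds that change, the level, the medium and the question. It saw no number of the calculation, and so it had no length, no energy and no charge to lean on. We write up the same thing: `[BH3-:6][NH3+:1].COC(=O)C[N:3]=[CH2:4]>>[BH2:6][NH2:1].COC(=O)C[NH:3][CH3:4]`. As drawn, from left to right, this step is a transfer of two hydrogens from an amine borane to an imine. Partner A is `[BH3-:6][NH3+:1]`, which bears N1, H1, B6 and H6, and partner B is `[CH2:4]=[N:3]CC(=O)OC`, which bears N3 and C4.

Let us read the drawing together. In partner A, H1 sits on N1 and H6 sits on B6, and B6 and N1 are bonded to each other. In partner B, N3 and C4 are joined by a double bond, and N3 carries a carbon that bears the ester group. On the right of the arrow, the former H1 is bonded to N3 and the former H6 is bonded to C4. So H1-N1 breaks and B6-H6 breaks, H1-N3 forms and H6-C4 forms, and C4-N3 drops to a single bond.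

Now we follow the forecaster. It reasoned that the hydrogens on boron would be hydridic and the hydrogens on nitrogen protic. The forecaster pictured H6 travelling as a hydride to C4 and H1 travelling as a proton to N3. The forecaster argued that the ester group would pull electron density from the carbon-nitrogen pi system and make hydride delivery to C4 comparatively easy. The forecaster judged the step to be strongly downhill. It concluded that the transition state should resemble the reactants and be early. From these same arguments the forecaster expected a barrier and put a figure on it. For the lengths, the forecaster reasoned that the boron-hydrogen bond was the weaker and longer bond and that the carbon was the better acceptor. It expected B6-H6 to be stretched noticeably at the transition state. It expected H1-N1 to be only slightly elongated, with H1 still essentially on N1.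

Now we open the calculation and start with the bonds that must break. The path sets out with H1-N1 measuring 1.04 Å at the reactant end of the path and B6-H6 measuring 1.23 Å. The optimised saddle point then has H1-N1 measuring 1.20 Å at the transition state. The forecast of 1.12 Å for H1-N1 proved 0.08 Å too short, which counts as a hit. The boron side of the same structure has B6-H6 measuring 1.38 Å. The forecast of 1.36 Å for B6-H6 proved 0.02 Å too short, which counts as a hit.

Next we look at the atoms that receive the hydrogens. There the structure has H1-N3 measuring 1.41 Å and H6-C4 measuring 1.44 Å. The path ends with H1-N3 measuring 1.02 Å at the product end of the path and H6-C4 measuring 1.11 Å.

We leave the lengths here and ask how far each bond has come. By bond order is meant the Wiberg bond order in the IAO basis, by charge the IAO charge, at B3LYP-D3(BJ)/def2-SVP. For the two bonds that break, the bond order of H1-N1 at the transition state, 0.55, and that of B6-H6, 0.53, are about the same. For the two that form, the bond order of H1-N3 at the transition state, 0.35, is smaller than that of H6-C4, 0.41. The heavy-atom framework shows C4-N3 with a bond order of 1.43 at the transition state and B6-N1 with a bond order of 0.95. Around H1, H1-N1 stands at 34% of its change in bond order, and H1-N3 stands at 33% of its change in bond order. H1-N1 and H1-N3 are about equally far along at the transition state. Around H6, B6-H6 stands at 46% of its change in bond order at the transition state, and H6-C4 stands at 43% of its change in bond order. At the transition state, B6-H6 and H6-C4 are about equally far along. Over the whole set, the four forming and breaking bonds have made 39% of their change in bond order on average at the transition state, and the structure has a synchronicity of 0.90 at the transition state. The blind forecast that the transition state would be early holds: the transition state is early. As for the course of the reaction, the path has a single stage, and along the path H1-N1 and H1-N3 change together.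

What passes between the partners at this point? Partner A has given up 0.17 e of charge at the transition state, and partner B has taken up 0.17 e of charge at the transition state. What do the frontier orbitals of the two partners offer? The gap from the HOMO of partner B to the LUMO of partner A at B3LYP-D3(BJ)/def2-SVP, 7.2 eV, is larger than the gap from the HOMO of partner A to the LUMO of partner B at B3LYP-D3(BJ)/def2-SVP, 6.8 eV.

Now we need energies. Unless something else is named, an energy here is an electronic energy at PBE0-D3(BJ)/def2-TZVP on geometries from B3LYP-D3(BJ)/def2-SVP in the gas phase and a barrier is counted from the separated molecules. We take the cost of getting the partners into shape to begin with: the electronic distortion energy of partner A at B3LYP-D3(BJ)/def2-SVP in the gas phase, 26.1 kcal/mol, is larger than that of partner B, 11.5 kcal/mol. Beside it stands an electronic interaction energy of -38.6 kcal/mol between the two distorted partners at the transition state at B3LYP-D3(BJ)/def2-SVP in the gas phase. For the step from end to end, the calculation gives a -34.9 kcal/mol reaction energy between the separate, relaxed molecules of the two sides, in electronic energy at PBE0-D3(BJ)/def2-TZVP//B3LYP-D3(BJ)/def2-SVP in the gas phase. That leaves the height of the pass. The first figure for the climb is a barrier of 13.9 kcal/mol above the complex of the two partners, in electronic energy at PBE0-D3(BJ)/def2-TZVP//B3LYP-D3(BJ)/def2-SVP in the gas phase. The second figure is a barrier of 0.7 kcal/mol above the separated molecules, in electronic energy at PBE0-D3(BJ)/def2-TZVP//B3LYP-D3(BJ)/def2-SVP in the gas phase. The blind forecast of 19.0 kcal/mol for the barrier in electronic energy above the separated molecules at PBE0-D3(BJ)/def2-TZVP//B3LYP-D3(BJ)/def2-SVP in the gas phase proved 18.3 kcal/mol too high.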